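`Brc1ccc([N:4]2[C:9](c3ccccc3)=[CH:3][C:1](=[O:10])[C:8]2=[O:7])cc1`

Notes for later on this ring. The reactant is a five-membered ring with two neighbouring carbonyl groups. N4 carries a bromophenyl ring and is joined to C8, the carbon of the O7 carbonyl. C9, the ring atom on the other side of N4, carries a phenyl group and is double-bonded to C3, which bears one hydrogen. C1 holds O10 and sits between C3 and C8.

Drawn out, the reaction is `Brc1ccc([N:4]2[C:9](c3ccccc3)=[CH:3][C:1](=[O:10])[C:8]2=[O:7])cc1>>Brc1ccc(/[N:4]=[C:9](\c2ccccc2)[CH:3]=[C:1]=[O:10])cc1.[C-:8]#[O+:7]`. The step drawn here, read from left to right, is a loss of carbon monoxide from a pyrrole-2,3-dione to an imidoylketene.

Two bonds break, N4-C8 and C8-C1, so C8 leaves the ring with O7 attached. In the open chain, C3-C9 drops to a single bond, C1-C3 rises to a double bond, and N4-C9 rises to a double bond; in the departing carbon monoxide, C8-O7 rises to a triple bond.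

From these structures the forecaster reasoned that C8-C1 should be weak because two carbonyl carbons should not donate into each other. The forecaster expected N4-C8 to be stronger, since the nitrogen lone pair should donate into the C8 carbonyl. The forecaster concluded that C8-C1 should stretch first, and that N4-C8 should lengthen only once C8-C1 was essentially gone. That sequence would give a path in two stages through a single saddle. The forecaster reasoned that the products should lie above the reactant, so the transition state should sit late. The forecaster judged the barrier from the strong heating that such cyclic diones should need.

Now walk the path from the reactant end. What follows is electronic energy at B3LYP-D3(BJ)/def2-SVP in the gas phase wherever nothing else is named, with each barrier counted from the minimum at the reactant end of the path. Charges are IAO charges and bond orders are Wiberg bond orders in the IAO basis.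

Start with the two bonds at C8. 50% into the stretch of the path in which the bonds change, the electronic energy at B3LYP-D3(BJ)/def2-SVP in the gas phase stands at 40.5 kcal/mol above the minimum at the reactant end of the path; N4-C8 is 2.07 Å long (bond order 0.33), C8-C1 is 2.16 Å long (0.33).

Where does the transition state lie? The transition state lies at 56% of the stretch of the path in which the bonds change. The blind forecast that the transition state would be late holds: judged by how far the bond changes have come at the transition state, 73% on average (under 40% early, over 60% late), the transition state is late; the per cent of the stretch says where it lies on the way, which is another measure.

For the height of that saddle, the calculation gives a barrier in electronic energy above the minimum at the reactant end of the path at ωB97M-V/def2-TZVP//B3LYP-D3(BJ)/def2-SVP in the gas phase that comes to 39.8 kcal/mol. Beside it stands a barrier in electronic energy above the minimum at the reactant end of the path at B3LYP-D3(BJ)/def2-SVP in the gas phase that comes to 40.7 kcal/mol. The blind forecast of 37.0 kcal/mol for the barrier in electronic energy above the minimum at the reactant end of the path at B3LYP-D3(BJ)/def2-SVP in the gas phase came out 3.7 kcal/mol too low.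

Do the two bonds at C8 change together or one after the other? N4-C8 reaches half of its change at 34% of the stretch of the path in which the bonds change, and C8-C1 reaches half of its change at 42% of that stretch. The blind forecast that C8-C1 would change before N4-C8 along the path has these numbers leaning against it: they put N4-C8 ahead, though not by enough on every measure for a firm call.

Now the shape of the path. The forecast that the path would run in two stages does not hold: the path runs in one stage.

On past the saddle, back to the same two bonds at C8. 74% into the stretch of the path in which the bonds change, the electronic energy at B3LYP-D3(BJ)/def2-SVP in the gas phase stands at 39.4 kcal/mol above the minimum at the reactant end of the path; N4-C8 is 2.31 Å long (bond order 0.17), C8-C1 is 2.50 Å long (0.11).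

At 74% of that stretch the path is not yet at its end: the energy there lies 6.6 kcal/mol above the minimum at the product end of the path. The step comes with a 32.8 kcal/mol reaction energy in electronic energy between the minima at the two ends of the path at B3LYP-D3(BJ)/def2-SVP in the gas phase. On the same geometries the more reliable ωB97M-V/def2-TZVP gives this step a reaction energy of +24.4 kcal/mol.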